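Bonds first, on this ketone and ruthenium hydride complex: `C[C@H](Sc1ccc(N)cc1)[C:6](c1ccccc1)=[O:3].[RuH:5]1<-2<-3<-4<-5<-6(<-[cH]7[c]6([cH]2[c]3(C)[cH]4[c]75C)C)<-[NH2:4]CC[N]1S(=O)(C)=O>>C[C@H](Sc1ccc(N)cc1)[C@H:6](c1ccccc1)[OH:3].[Ru:5]<-1<-2<-3<-4<-56([NH:4]CC[N]6S(=O)(C)=O)<-[c]6([cH]5[c]1(C)[cH]4[c]3(C)[cH]26)C`. As drawn, C6-H5 and O3-H4 form while Ru5-H5 and N4-H4 break. In kind, the step is a transfer of two hydrogens, one from ruthenium and one from nitrogen, to a carbonyl group. Arrows mark ligand atoms that lend electrons to the metal, and arrows from neighbouring carbons stand for one side-on hold. The source of both energies and geometries is the neural network potential OrbMol v2. The ligands of Ru5 at the start include mesitylene and a mesylated ethylenediamine. Ru5 carries H5 directly, and the diamine makes a five-membered ring with the metal through N4 and the sulfonamide nitrogen. On the ketone side, C6 carries a phenyl group, and its neighbouring carbon carries a methyl group and a sulfur atom with an aminophenyl group. This is one step of the cycle, from a complex treated as formed. The two drawn molecules form a single complex at the start and at the end.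

The forecaster was given the drawing, the kind of step, the method and a note on the starting form, and no number. The forecaster paired the metal hydride H5 with the amine proton H4 as the hydridic and acidic partners, and it reasoned that the two could reach the carbonyl through a six-membered ring of atoms. It judged that the mesyl group, by pulling density from the sulfonamide nitrogen and the metal, made the hydride somewhat less aggressive and N4-H4 more acidic, while the electron-rich mesitylene fed Ru5 and supported the amido product. At C6 it weighed phenyl conjugation, which dulled the carbonyl, against inductive withdrawal by the alpha sulfur, and it reasoned that weak contact between the aryl rings and the metal arene favoured a compact pre-complex held by the N4-H4 to O3 hydrogen bond. It expected a concerted but uneven transfer, with the hydride ahead of the proton and the saddle point near the middle of the hydride shift, a little late for an uphill step. It reasoned that a barrier counted from a hydrogen-bonded minimum stayed modest, and it expected a slightly uphill outcome, with conjugation and the metal-hydride bond lost while the alcohol stayed bound to the amido centre.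

OrbMol v2 was fitted to ωB97M-V/def2-TZVPD; a small network taught at that level on similar steps corrected its electronic energies. The electronic energies contain no zero-point energy, and a hydrogen moves in this step. Gas-phase electronic energy is meant, counted from the starting form. The path crosses a saddle point 19.0 kcal/mol above the start, and it costs 22.5 kcal/mol for the reverse step. The barrier starts from one conformer and arrangement of the partners, and a lower one is not ruled out. Counted from the start, the final form is 3.5 kcal/mol lower. The guess for the barrier, 9.0 kcal/mol, ended up 10.0 kcal/mol too low. The forecast of 3.0 kcal/mol for the end minus the start ended up 6.5 kcal/mol too high. At the transition state the hydride lies nearer to carbon than to the metal but still bridges both, and the proton is on the move. C6-H5 measures 1.23 Å at the top, and at the top Ru5-H5 measures 1.95 Å. On C6-H5 at the saddle point the forecaster said 1.50 Å, which is 0.27 Å too long. The guess for Ru5-H5 at the transition state, 1.71 Å, came out 0.24 Å too short. On the proton side, N4-H4 reads 1.12 Å at the top, and O3-H4 is 1.41 Å at the top. At the top O3-C6 comes to 1.32 Å, and at the top Ru5-N4 measures 2.09 Å. At the top the angle Ru5-H5-C6 comes to 154°, and the angle N4-H4-O3 is 167° at the top. The path runs through to the alcohol, and it is less sure that no ion pair, with the hydride alone moved, lies on the way behind a saddle point of its own. No bond lengths are given for the start and the end, as too few were checked.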